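Note to self, groups at the reacting atoms, read straight off the drawing: `CC(=O)[N-:2][N+:8](C)=[CH2:6].CO[C:9](C)=[CH2:3]>>CO[C@:9]1(C)[CH2:6][N:8](C)[N:2](C(C)=O)[CH2:3]1`. The left-hand molecule has three labelled atoms in a row: N2, N8 and C6. N2 carries the formal negative charge and an acetyl group. N8 carries the formal positive charge and a methyl group, and it is joined to N2 by a single bond and to C6 by a double bond. C6 is a bare methylene end: two hydrogens and nothing else. The right-hand molecule is an alkene with two different ends. C9 bears a methoxy group and a methyl group. C3 is a methylene end, again with two hydrogens. So all the substitution on that alkene sits at C9.

As drawn, from left to right, this step is a 1,3-dipolar cycloaddition of an azomethine imine to an alkene.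

Now the atoms, one pair at a time. C6 pairs with C9, and the new bond C6-C9 forms. N2 pairs with C3, and the new bond N2-C3 forms. So the methylene end of the azomethine imine meets the end of the alkene with the methoxy and methyl groups, and the methylene end of the alkene meets the nitrogen with the acetyl group. Those are the two bonds that form. C6-N8 drops to a single bond. C9-C3 drops to a single bond. The product is drawn neutral, with the formal charges on N2 and N8 gone.

Counting round the drawn product: C9, C6, N8, N2, C3, and back to C9, a five-membered ring with the two nitrogens adjacent. Every group stays where it was: the methyl group on N8, the acetyl group on N2, the methoxy and methyl groups on C9. C6 and C3 are now ring methylene groups. C9 carries four different groups and is drawn with one definite configuration. The transition state of this step has the endo shape. Endo and exo go by the alkene's methyl group here, and not by its ether group.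

Counted from the complex of the two partners, the energies are electronic, at B3LYP-D3(BJ)/def2-SVP in the gas phase; how far a bond has come is measured by the share made of its change in Wiberg bond order from end to end of the path. The barrier comes to 18.4 kcal/mol, the reaction energy to -32.8 kcal/mol. The saddle point has C6-C9 at 2.17 Å (bond order 0.38) and N2-C3 at 2.21 Å (bond order 0.33). At the saddle point the two forming bonds have come 36% of their way on the mean; its class, 120 steps computed alike, has a median of 31%, with eight of ten from 27% to 34%: this step lies over the upper end of that span. These steps split at their median reaction energy, -37.5 kcal/mol: the more downhill half has its saddle points at a median of 31%, the other half at 32%: within a point of each other: in this class the two halves do not part; this step is of the less downhill half. Three classes computed alike, in the order of their median reaction energies, each with that median and with the median of how far the bonds have come at its saddle points: this step's class, 120 steps: -37.5 kcal/mol, 31%; a transfer of two hydrogens from an amine borane to an imine, 36 steps: -19.1 kcal/mol, 38%; a loss of dihydrogen from a cyclohexa-1,4-diene to an arene, 45 steps: -3.4 kcal/mol, 47%. On a next step of this step's class allow for 4 points to either side of the class's median: eight of ten or more of its steps lie within that.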